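`C=CC[N+:5](=[CH2:3])[O-:6].FC(F)(F)[C:1]#[C:9]C(F)(F)F`

I start with the ring. Five atoms carry the whole change: C3, N5 and O6 from one molecule, C1 and C9 from the other. At the transition state these five reacting atoms form a ring of five.

Now the molecules. One partner is `C=CC[N+:5](=[CH2:3])[O-:6]`. Its N5 bears a formal positive charge, a double bond to the methylene carbon C3, a single bond to the negatively charged O6, and an allyl group that stays as it is. The other partner is `FC(F)(F)[C:1]#[C:9]C(F)(F)F`, a triple bond with a trifluoromethyl group on each of its two carbons. The product is `C=CC[N:5]1[CH2:3][C:1](C(F)(F)F)=[C:9](C(F)(F)F)[O:6]1`.

I list the bonds. C3-C1 forms. O6-C9 forms. C3-N5 drops to a single bond. In the product C1 and C9 keep a double bond between them, with both trifluoromethyl groups still attached. The formal charges on nitrogen and oxygen are gone.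

What is open? Where on the path does the transition state lie? How far have the two new bonds come there? Does the change happen in one go or in portions? How high is the climb?

I need my conventions fixed. On the counting of bonds, bond orders are Wiberg bond orders in the IAO basis. On energies, what follows is electronic energy at B3LYP-D3(BJ)/def2-SVP in the gas phase wherever nothing else is named, with each barrier counted from the complex of the two partners.

I begin near the reactant end and look at the two gaps, carbon to carbon and oxygen to carbon. In the calculation, at 25% of the stretch of the path in which the bonds change the electronic energy at B3LYP-D3(BJ)/def2-SVP in the gas phase is 4.4 kcal/mol above the complex of the two partners, with C3-C1 at 2.51 Å (bond order 0.14), O6-C9 at 2.23 Å (0.18).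

Next I want the top of the path. The computed path says that the transition state comes at 43% of the stretch of the path in which the bonds change. I look at the same two contacts there: at 43% of the stretch of the path in which the bonds change the electronic energy at B3LYP-D3(BJ)/def2-SVP in the gas phase is 5.8 kcal/mol above the complex of the two partners, with C3-C1 at 2.27 Å (bond order 0.28), O6-C9 at 2.07 Å (0.31). Which of the two new bonds has come further at this point? The computed bond orders say that C3-C1 and O6-C9 are about equally far along at the transition state. And the position of the saddle point as a whole? Judged by how far the bond changes have come, the transition state is early.

I also want the midpoint of each new bond. For the carbon-carbon contact, C3-C1 reaches half of its change at 59% of the stretch of the path in which the bonds change. For the oxygen-carbon contact, O6-C9 reaches half of its change at 63% of that stretch. As for portions, along the path the bonds change in one stage.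

Now the far side of the top. I keep my eye on the two closing contacts and on the energy. There, at 75% of the stretch of the path in which the bonds change the electronic energy at B3LYP-D3(BJ)/def2-SVP in the gas phase is 9.1 kcal/mol below the complex of the two partners, with C3-C1 at 1.82 Å (bond order 0.75), O6-C9 at 1.72 Å (0.74).

That leaves the height of the climb. The path's own level gives a 5.8 kcal/mol barrier in electronic energy above the complex of the two partners at B3LYP-D3(BJ)/def2-SVP in the gas phase. Beside it, on the same geometries, stands a 7.9 kcal/mol barrier in electronic energy above the complex of the two partners at ωB97M-V/def2-TZVP//B3LYP-D3(BJ)/def2-SVP in the gas phase.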